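Which barrier does the step `N#Cc1ccc([C@@H:7]([CH:1]=[CH2:6])[S:2][C:3]#[N:4])cc1>>N#Cc1ccc(/[CH:7]=[CH:1]\[CH2:6][N:4]=[C:3]=[S:2])cc1` have, and how far does that number depend on what is quoted?

N4-C6 has to form and S2-C7 has to break. In the reactant, C7 carries the benzene ring with its cyano group, S2 and C1, and C1 is doubly bonded to the methylene end C6. S2 is linked to C3, which is triply bonded to N4. Reading across to the product, C1-C6 drops to a single bond and C7-C1 rises to a double bond. C3-S2 also rises to a double bond, and N4-C3 goes from triple to double as drawn. At the transition state the reacting atoms form a ring of six atoms.

The step drawn here, read from left to right, is a [3,3]-sigmatropic rearrangement of an allylic cyanate or thiocyanate to an isocyanate or isothiocyanate.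

Three things are open. How high does this saddle point lie above the reactant? How does that height change with the kind of energy quoted and with the level of theory? And where does the step lead?

For all that follows, read every energy as electronic energy at ωB97M-V/def2-TZVP on geometries from B3LYP-D3(BJ)/def2-SVP in the gas phase unless the sentence names something else, and every barrier as measured from the reactant at its lowest located minimum. On that footing the calculation places the saddle point at a barrier of 25.7 kcal/mol above the reactant at its lowest located minimum, in electronic energy at ωB97M-V/def2-TZVP//B3LYP-D3(BJ)/def2-SVP in the gas phase.

Now the kinds of energy, one at a time. The zero-point correction gives a barrier of 25.6 kcal/mol above the reactant at its lowest located minimum, in electronic energy with zero-point energy at ωB97M-V/def2-TZVP//B3LYP-D3(BJ)/def2-SVP in the gas phase.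

The enthalpy of activation is the difference in enthalpy between the transition state and the reactant, which adds the vibrational, rotational and translational heat terms and the pressure-volume term to the electronic energy difference.

For this quantity the computed value is a barrier of 25.1 kcal/mol above the reactant at its lowest located minimum, in enthalpy at ωB97M-V/def2-TZVP//B3LYP-D3(BJ)/def2-SVP in the gas phase. Free energy comes next, and the harmonic treatment yields a barrier of 26.9 kcal/mol above the reactant at its lowest located minimum, in free energy (harmonic, 1 atm) at ωB97M-V/def2-TZVP//B3LYP-D3(BJ)/def2-SVP in the gas phase. What happens when the low modes are handled differently? That treatment yields a barrier of 26.4 kcal/mol above the reactant at its lowest located minimum, in free energy (low modes after Grimme, 1 atm) at ωB97M-V/def2-TZVP//B3LYP-D3(BJ)/def2-SVP in the gas phase. And with the other standard state? The harmonic treatment then stands at a barrier of 26.9 kcal/mol above the reactant at its lowest located minimum, in free energy (harmonic, 1 M) at ωB97M-V/def2-TZVP//B3LYP-D3(BJ)/def2-SVP in the gas phase, and the treatment of the low modes stands at a barrier of 26.4 kcal/mol above the reactant at its lowest located minimum, in free energy (low modes after Grimme, 1 M) at ωB97M-V/def2-TZVP//B3LYP-D3(BJ)/def2-SVP in the gas phase.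

What do other levels of theory give for the same structures? Keeping the structures of the saddle point and of the minima on both sides as B3LYP-D3(BJ)/def2-SVP gave them, the barrier in electronic energy above the reactant at its lowest located minimum in the gas phase is 15.3 kcal/mol at B3LYP-D3(BJ)/def2-SVP, 15.6 kcal/mol at B3LYP/6-31G(d), 24.9 kcal/mol at ωB97X-D/def2-TZVP and 25.7 kcal/mol at ωB97M-V/def2-TZVP. Set against the level of the geometries themselves, the two remaining comparisons run as follows. Going from B3LYP-D3(BJ)/def2-SVP to B3LYP/6-31G(d)//B3LYP-D3(BJ)/def2-SVP, in electronic energy in the gas phase, moves the barrier, counted from the reactant at its lowest located minimum, by 0.3 kcal/mol, which counts as about the same. Going from B3LYP-D3(BJ)/def2-SVP to ωB97X-D/def2-TZVP//B3LYP-D3(BJ)/def2-SVP, in electronic energy in the gas phase, raises the barrier, counted from the reactant at its lowest located minimum, by 9.6 kcal/mol.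

That leaves the destination of the step, the isothiocyanate `N#Cc1ccc(/C=C\CN=C=S)cc1`.

The step has a -6.5 kcal/mol reaction energy between the minima at the two ends of the path, in electronic energy at ωB97M-V/def2-TZVP//B3LYP-D3(BJ)/def2-SVP in the gas phase.

The path also shows a -15.3 kcal/mol reaction energy between the minima at the two ends of the path, in electronic energy at B3LYP-D3(BJ)/def2-SVP in the gas phase.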